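The drawn reaction is `CC(=O)[N-:4][N+:7](C)=[CH2:1].C/[CH:9]=[CH:5]/C=O>>CC(=O)[N:4]1[N:7](C)[CH2:1][C@H:9](C)[C@H:5]1C=O`. As drawn, from left to right, this step is a 1,3-dipolar cycloaddition of an azomethine imine to an alkene. In `[CH2:1]=[N+:7](C)[N-:4]C(C)=O`, the atoms N4, N7 and C1 make up a chain of three. N4 carries the formal negative charge and an acetyl group. N7, the middle atom, carries the formal positive charge and a methyl group. C1 is a methylene end, joined to N7 by a double bond. In `C/[CH:9]=[CH:5]/C=O`, the reacting atoms are the two carbons of the double bond C9-C5, drawn with its two substituents trans. C9 bears a methyl group and one hydrogen; C5 bears a formyl group and one hydrogen. Two bonds form between the molecules. C1-C9 joins the methylene end to the carbon with the methyl group, and N4-C5 joins the nitrogen with the acetyl group to the carbon with the formyl group. C1-N7 drops to a single bond, and C9-C5 drops to a single bond. In `CC(=O)[N:4]1[C@H:5](C=O)[C@@H:9](C)[CH2:1][N:7]1C`, which carries no formal charge, N4, N7, C1, C9 and C5 make a five-membered ring, and C9 and C5 are drawn as stereocentres. Barriers are told in electronic energy, at B3LYP-D3(BJ)/def2-SVP; every barrier is taken from the separated molecules; no structure was relaxed in a solvent model: each such model acts on the gas-phase geometries as they are. The path computed for this step runs through the exo saddle point. This step's barrier is 3.9 kcal/mol in the gas phase and 5.4 kcal/mol in a conductor-like polarizable continuum model of toluene: a change of +1.5 kcal/mol. Across the 222 steps counted in this class, a median shift of +1.6 kcal/mol is found, and a span of +0.8 kcal/mol to +2.6 kcal/mol for eight of ten; this step belongs to those counted and lies within that span. Turning to a further step of this class, its barrier in the gas phase plus 1.6 kcal/mol stands for the one in the conductor-like model of toluene; the margin on that is 1.0 kcal/mol, the farthest that the span runs from its median; what the margin covers is the shift's spread among the counted steps, not a model's error; with 1.0 kcal/mol of margin on 1.6 kcal/mol, eight cases of ten share the sign of the shift, while its size runs from +0.8 kcal/mol to +2.6 kcal/mol. This step's barrier by the rule is 3.9 kcal/mol plus 1.6 kcal/mol, which is 5.5 kcal/mol, and the calculation in the conductor-like model of toluene has 5.4 kcal/mol; the two lie 0.1 kcal/mol apart, inside the margin; with nothing added the gap would be 1.5 kcal/mol. On the same geometries the more reliable ωB97M-V/def2-TZVP gives this step a gas-phase barrier of 11.2 kcal/mol.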